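Begin at the reactant end of the path, before any bond has started to change. You have two separate molecules in front of you, so read them one at a time. One is methanol, `[CH3:7][OH:9]`: a single carbon, C7, carrying three hydrogens, one of them named H7, and joined to the oxygen O9, which carries the hydrogen H9. The other is an imine, `CC(C)CC/[CH:6]=[N:1]/C`, in which the carbon C6 is doubly bonded to the nitrogen N1. What sits on these two atoms? N1 carries a methyl group. C6 carries one hydrogen and an alkyl chain: two methylene units in a row, then a carbon bearing two methyl groups. The branch point of that chain stands three carbons away from C6. Written out with its labels, the step runs `[CH3:7][OH:9].CC(C)CC/[CH:6]=[N:1]/C>>[CH2:7]=[O:9].CC(C)CC[CH2:6][NH:1]C`.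

As drawn, from left to right, this step is an uncatalysed transfer of two hydrogens from an alcohol to an imine.

What does that mean, atom by atom? Follow H7. It sits on C7 in methanol and ends on C6, so H7-C7 breaks and H7-C6 forms. Now follow H9. It sits on O9 and ends on N1, so O9-H9 breaks and H9-N1 forms. That makes two bonds that form and two that break. Six atoms carry all of this: C7, O9, H9 and H7 from the alcohol, C6 and N1 from the imine.

And what becomes of the heavy atoms? C7 and O9 each give up a hydrogen, and C7-O9 rises to a double bond. The product on that side is formaldehyde, `[CH2:7]=[O:9]`, with two hydrogens on C7 and none on O9. C6 and N1 each take up a hydrogen, and C6-N1 drops to a single bond. The product on that side is the secondary amine `C[NH:1][CH2:6]CCC(C)C`. In it, C6 is a methylene carbon that still carries the branched chain, and N1 carries its methyl group, the former H9 and C6.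

Energies are electronic, at B3LYP-D3(BJ)/def2-SVP in the gas phase, counted from the complex of the two partners; how far a bond has come means the share made of its change in Wiberg bond order between the path's two ends. 33.0 kcal/mol is the barrier, +7.6 kcal/mol the reaction energy. At the saddle point H7-C6 measures 1.53 Å (bond order 0.32), H9-N1 measures 1.13 Å (bond order 0.62), H7-C7 measures 1.28 Å (bond order 0.60) and O9-H9 measures 1.40 Å (bond order 0.27). There the four forming and breaking bonds have come 51% of their way on the mean; in its class, 38 steps computed alike, the median is 52% and eight of ten lie between 49% and 56%: this step lies inside that span. Halved at the median of their reaction energies, +2.2 kcal/mol, these steps show a median of 50% at the saddle points of the less uphill half and of 53% in the other half: in this class the bonds have come less far at the saddle points of the less uphill steps; this step is of the more uphill half. Beside two other classes computed alike, from the most downhill on, each with its median reaction energy and the median of how far the bonds have come at its saddle points: 57 steps of the kind a 1,3-dipolar cycloaddition of an azomethine imine to an alkyne: -58.7 kcal/mol, 24%; 120 steps of the kind a propargyl Claisen-type [3,3]-sigmatropic rearrangement to an allene: -24.9 kcal/mol, 38%; this step's own class, 38 steps: +2.2 kcal/mol, 52%. Eight of ten or more of the steps of this step's class keep within 4 points of its median; allow for as much on a next step of the class; less far the less uphill that next step is.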